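Student: In this rearrangement an ethyl group moves from carbon to oxygen; how does the path run, and how high is the hill?

Start with what the drawing shows. The reactant is `C[CH2:1][CH:3](C)[NH:6][N:4]=[O:2]`. C3 carries four things: a methyl group, a hydrogen, the ethyl group whose methylene carbon is C1, and the nitrogen N6. N6 bears a hydrogen and is joined to N4, which is double-bonded to the oxygen O2. In the product, `C[CH2:1][O:2]/[N:4]=[NH+:6]\[CH-:3]C`, the ethyl group sits on the oxygen. Two bonds change as drawn: C1-O2 forms and C3-C1 breaks. C3 ends with a formal negative charge and N6 with a formal positive one. Counting round through C1, C3, N6, N4 and O2, the reacting atoms make a ring of five at the transition state.

What would one expect from these structures alone? A forecaster reasoned that a saturated carbon has neither a lone pair nor a pi system with which to bridge C3 and O2. It reasoned that such a group should be a poor migrator. The forecaster judged the nitroso oxygen to be a reluctant partner for an alkyl carbon. It thought that a product with separated charges in the gas phase would lie high in energy, so the transition state should look like the product and come late. The forecaster argued that the carbon-carbon bond would have to loosen before the oxygen could capture C1. It expected a single continuous stage all the same, since a free ethyl fragment would not persist. From the poor migrator, the cyclic arrangement and the costly product it expected a very high barrier.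

Now walk the path. Two conventions come with it: by bond order is meant the Wiberg bond order in the IAO basis, and the level is B3LYP-D3(BJ)/def2-SVP in the gas phase and the energies are given in electronic energy, unless something else is named; a barrier is counted from the minimum at the reactant end of the path.

Look at the ethyl carbon between its two partners on the way up. The calculation gives a point where, 25% into the stretch of the path in which the bonds change, the electronic energy at B3LYP-D3(BJ)/def2-SVP in the gas phase stands at 53.4 kcal/mol above the minimum at the reactant end of the path; C1-O2 is 2.39 Å long (bond order 0.11), C3-C1 is 2.18 Å long (0.75).

Next, ask how high the top is. The calculation gives a barrier of 71.7 kcal/mol in electronic energy above the minimum at the reactant end of the path at B3LYP-D3(BJ)/def2-SVP in the gas phase. On the same geometries it gives a barrier of 79.2 kcal/mol in electronic energy above the minimum at the reactant end of the path at ωB97M-V/def2-TZVP//B3LYP-D3(BJ)/def2-SVP in the gas phase. On the height: the blind forecast of 60.0 kcal/mol for the barrier in electronic energy above the minimum at the reactant end of the path at B3LYP-D3(BJ)/def2-SVP in the gas phase came out 11.7 kcal/mol too low.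

Where along the bond changes does that top stand? By the calculation, the transition state lies at 60% of the stretch of the path in which the bonds change. On its position: the blind forecast that the transition state would be late does not hold: judged by how far the bond changes have come, the transition state is central.

Do the two bonds change side by side? In the calculation, C3-C1 reaches half of its change at 47% of the stretch of the path in which the bonds change, and C1-O2 reaches half of its change at 65% of that stretch. On the sequence: the blind forecast that C3-C1 would change before C1-O2 along the path holds: along the path C1-O2 lags behind C3-C1.

Is there any resting place for the ethyl group between carbon and oxygen? On the shape of the path: the forecast that the path would run in one stage holds: the path runs in one stage.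

Finally look at the product end, where the ethyl carbon has settled on its new partner. The calculation shows that, 97% into the stretch of the path in which the bonds change, the electronic energy at B3LYP-D3(BJ)/def2-SVP in the gas phase stands at 55.8 kcal/mol above the minimum at the reactant end of the path; C1-O2 is 1.56 Å long (bond order 0.86), C3-C1 is 2.74 Å long (0.05).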